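Two hydroxyl groups and a primary amide sit on and next to the reacting atoms of the step `C/[C:7]([OH:3])=[C:4](\O)[C:8](N)=O>>C[C:7]#[C:4]O.N[C:8](=O)[OH:3]`. This step is classed by the bonds that change in it: a carbon-oxygen bond forms, a carbon-carbon bond breaks, a carbon-oxygen bond breaks and a carbon-carbon double bond becomes a triple bond; the other members are steps that start from one molecule, taken from a public data set and computed anew, that share this pattern. In the steps of one class the same bonds change and the same ones share an atom; the members have at most 10 non-hydrogen atoms. The reactant `C/[C:7]([OH:3])=[C:4](\O)[C:8](N)=O` is an enediol in which C7 and C4 share a carbon-carbon double bond. C7 carries a methyl group and the hydroxyl oxygen O3; C4 carries the second hydroxyl group and the amide carbon C8, which bears an amino group and a carbonyl oxygen. Neither C4 nor C7 bears a hydrogen atom. O3 and C8 stand at the two ends of the chain O3, C7, C4, C8, and at the saddle point these four reacting atoms form a ring of four atoms. One molecule gives two: C7-O3 breaks, C8-O3 forms and C4-C8 is lost. The new molecules are `C[C:7]#[C:4]O`, an alkyne whose triple bond joins C7 and C4 and which has a hydroxyl group on C4, and `N[C:8](=O)[OH:3]`, carbamic acid, in which O3 is now the hydroxyl oxygen on C8. Geometries from B3LYP-D3(BJ)/def2-SVP; on them electronic energies in the gas phase, barriers from the minimum at the reactant end of the path. At M06-2X/def2-TZVP this step's barrier is 93.4 kcal/mol, at ωB97M-V/def2-TZVP 90.3 kcal/mol: a move by -3.1 kcal/mol. The 87 steps of its class computed alike show -2.3 kcal/mol in the median for that change, eight of ten between -3.5 kcal/mol and -1.5 kcal/mol: this step lies inside that span. For a next step of this class computed alike, add the class's median to its barrier at M06-2X/def2-TZVP and allow 1.2 kcal/mol either way for the barrier at ωB97M-V/def2-TZVP: it held in eight of ten or more of these steps. If nothing is added, this step's barrier at M06-2X/def2-TZVP is 3.1 kcal/mol off the one at ωB97M-V/def2-TZVP; adding the median gives 91.1 kcal/mol and leaves 0.8 kcal/mol: within the allowance. This step is itself among the 87 steps counted.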